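`CO[C@@H:8]1[CH2:2][C:7](C(F)(F)F)=[N:5]1`

One group differs between the two structures, and it stands on C8: a methoxy group in one member, an ethyl group in the other. The methoxy member is `CO[C@@H:8]1[CH2:2][C:7](C(F)(F)F)=[N:5]1` and the ethyl member is `CC[C@H:8]1[CH2:2][C:7](C(F)(F)F)=[N:5]1`. Each is a four-membered ring with a trifluoromethyl group on the carbon of its carbon-nitrogen double bond.

The step is a ring opening, written out for the methoxy member as `CO[C@@H:8]1[CH2:2][C:7](C(F)(F)F)=[N:5]1>>CO/[CH:8]=[N:5]\[C:7](C(F)(F)F)=[CH2:2]`. The ethyl member opens in the same way. C2-C8 breaks. C2-C7 rises to a double bond, N5-C8 rises to a double bond, and C7-N5 drops to a single bond. The varied group sits directly on an atom that loses a bond, at one end of C2-C8.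

How high is the barrier for each member, and how far apart do the two stand? Barriers are counted from the reactant at its lowest located minimum; unless something else is named they are given in electronic energy, in the gas phase, at ωB97M-V/def2-TZVP//B3LYP-D3(BJ)/def2-SVP. In the calculation, going from the methoxy member to the ethyl member raises the barrier in electronic energy above the reactant at its lowest located minimum at ωB97M-V/def2-TZVP//B3LYP-D3(BJ)/def2-SVP in the gas phase by 2.6 kcal/mol, from 38.4 kcal/mol to 41.0 kcal/mol. A second comparison belongs beside it: the barrier in electronic energy above the reactant at its lowest located minimum at B3LYP-D3(BJ)/def2-SVP in the gas phase for the methoxy member, 33.8 kcal/mol, is lower than that for the ethyl member, 37.7 kcal/mol.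

Where on the path does each saddle point stand? Charges are IAO charges and bond orders are Wiberg bond orders in the IAO basis, at B3LYP-D3(BJ)/def2-SVP. Along the path, the transition state is central in both members.

Where does each opening end? Both rings give an open chain, `C=C(/N=C\OC)C(F)(F)F` from the methoxy member and `C=C(/N=C\CC)C(F)(F)F` from the ethyl member. For the two ends of the step, the reaction energy in electronic energy between the separate, relaxed molecules of the two sides at ωB97M-V/def2-TZVP//B3LYP-D3(BJ)/def2-SVP in the gas phase for the ethyl member, -3.1 kcal/mol, is higher than that for the methoxy member, -8.5 kcal/mol.

What charge sits on C8, the atom that carries the varied group, while C2-C8 is breaking? The charge on C8 at the transition state of the ethyl member, 0.08 e, is more negative than that at the transition state of the methoxy member, 0.26 e. The next atom to ask about is C2, at the other end of the breaking bond. The charge on C2 at the transition state of the methoxy member, -0.43 e, is more negative than that at the transition state of the ethyl member, -0.35 e.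

Does the charge on C2 go along with the barrier here?

In this pair the lower barrier in electronic energy above the reactant at its lowest located minimum at ωB97M-V/def2-TZVP//B3LYP-D3(BJ)/def2-SVP in the gas phase goes with the more negative charge on C2 at the transition state.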